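`O=C[C@@]1(Cl)C[C@@H:5]2[CH:8]=[CH:7][C@H:9]1[C:6](=O)[O:2]2`

Question: for the loss of carbon dioxide from the bicyclic compound drawn below, what barrier and what reaction energy do three levels of theory give on one set of structures?

Answer: the bonds that have to go are C9-C6 and C5-O2, and both break in `O=C[C@@]1(Cl)C[C@@H:5]2[CH:8]=[CH:7][C@H:9]1[C:6](=O)[O:2]2>>O=[C:6]=[O:2].O=C[C@@]1(Cl)C[CH:5]=[CH:8][CH:7]=[CH:9]1`. The step drawn here, read from left to right, is a retro-Diels-Alder loss of carbon dioxide from the bicyclic adduct of a 2-pyrone and an alkene. C6 and O2 leave as carbon dioxide, with the carbonyl oxygen of C6 still attached, and O2-C6 rises to a double bond. In the six-membered carbon ring of the product, C7-C8 drops to a single bond, and C9-C7 and C8-C5 each rise to a double bond. The ring carbon carrying chlorine and the aldehyde group keeps both substituents, and the methylene next to it stays a methylene.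

The saddle point and the minima on both sides were optimised at B3LYP-D3(BJ)/def2-SVP, and every other level here is a single point on those structures. Two things are open. How high does the saddle point stand above the reactant at that level, and how does the product side lie against the reactant? What do the other levels give for the same two quantities?

Unless the sentence names something else, read every energy as electronic energy at B3LYP-D3(BJ)/def2-SVP in the gas phase and every barrier as measured from the reactant at its lowest located minimum. The calculation gives a barrier of 30.4 kcal/mol at B3LYP-D3(BJ)/def2-SVP in the gas phase, in electronic energy, above the reactant at its lowest located minimum. For the whole step it gives a -7.2 kcal/mol reaction energy at B3LYP-D3(BJ)/def2-SVP in the gas phase, in electronic energy, between the separate, relaxed molecules of the two sides.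

Now the first of the other levels. How high is the saddle point there? Its single points on those geometries yield a barrier of 39.7 kcal/mol at M06-2X/6-31G(d)//B3LYP-D3(BJ)/def2-SVP in the gas phase, in electronic energy, above the reactant at its lowest located minimum. The step as a whole comes with a -0.3 kcal/mol reaction energy at M06-2X/6-31G(d)//B3LYP-D3(BJ)/def2-SVP in the gas phase, in electronic energy, between the separate, relaxed molecules of the two sides. Against the level of the geometry, what is the shift in the barrier? With B3LYP-D3(BJ)/def2-SVP as the reference, M06-2X/6-31G(d)//B3LYP-D3(BJ)/def2-SVP gives a barrier, counted from the reactant at its lowest located minimum, that is 9.3 kcal/mol higher, in electronic energy in the gas phase.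

One level remains. Its single points on the same geometries yield a barrier of 37.3 kcal/mol at ωB97M-V/def2-TZVP//B3LYP-D3(BJ)/def2-SVP in the gas phase, in electronic energy, above the reactant at its lowest located minimum. For the whole step there is a -4.9 kcal/mol reaction energy at ωB97M-V/def2-TZVP//B3LYP-D3(BJ)/def2-SVP in the gas phase, in electronic energy, between the separate, relaxed molecules of the two sides. And the shift in the barrier against the level of the geometry? With B3LYP-D3(BJ)/def2-SVP as the reference, ωB97M-V/def2-TZVP//B3LYP-D3(BJ)/def2-SVP gives a barrier, counted from the reactant at its lowest located minimum, that is 6.9 kcal/mol higher, in electronic energy in the gas phase.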